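The bonds to be made and broken come first. In `Clc1ccc([N:6]=[N+:3]=[N-:9])cc1.C/[CH:8]=[CH:1]\[N+](=O)[O-]>>C[C@@H:8]1[N:6](c2ccc(Cl)cc2)[N:3]=[N:9][C@@H:1]1[N+](=O)[O-]`, two bonds have to be made, N6-C8 and N9-C1, and the drawing breaks none. C8-C1 and N6-N3 each drop to a single bond. N6 is the azide nitrogen that carries the chlorophenyl ring, N9 is the other end of the azide chain, and N3 stands between them. C8 carries the methyl group and C1 carries the nitro group. The product has a ring of five atoms: C8, N6, N3, N9 and C1. As drawn, from left to right, this step is a 1,3-dipolar cycloaddition of an azide to an alkene.

What has to be known before any barrier can be trusted as a number? To begin with, where the structures come from. The saddle point and the minima on both sides were optimised at B3LYP-D3(BJ)/def2-SVP in gas phase, and every other level here is a single point on those geometries. Three questions stay open. How high is the barrier at the geometry's own level? What does each single point give? How large is each shift?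

Unless something else is named, an energy here is an electronic energy at B3LYP-D3(BJ)/def2-SVP in the gas phase and a barrier is counted from the separated molecules. On that footing the calculation gives a barrier of 12.2 kcal/mol above the separated molecules, in electronic energy at B3LYP-D3(BJ)/def2-SVP in the gas phase.

A careful reader asks for the next level before accepting that figure. The first single point yields a barrier of 19.1 kcal/mol above the separated molecules, in electronic energy at B3LYP/6-31G(d)//B3LYP-D3(BJ)/def2-SVP in the gas phase. And with the basis set of the geometry's own level? There the calculation arrives at a barrier of 20.6 kcal/mol above the separated molecules, in electronic energy at B3LYP/def2-SVP//B3LYP-D3(BJ)/def2-SVP in the gas phase. Another functional and another basis set remain to be tried, and that single point comes to a barrier of 14.8 kcal/mol above the separated molecules, in electronic energy at PBE0-D3(BJ)/def2-TZVP//B3LYP-D3(BJ)/def2-SVP in the gas phase.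

The two ends of the path deserve the same questioning. The geometry's own level has a reaction energy of -24.8 kcal/mol between the separate, relaxed molecules of the two sides, in electronic energy at B3LYP-D3(BJ)/def2-SVP in the gas phase. Next comes a reaction energy of -18.0 kcal/mol between the separate, relaxed molecules of the two sides, in electronic energy at B3LYP/6-31G(d)//B3LYP-D3(BJ)/def2-SVP in the gas phase. The second single point brings a reaction energy of -16.8 kcal/mol between the separate, relaxed molecules of the two sides, in electronic energy at B3LYP/def2-SVP//B3LYP-D3(BJ)/def2-SVP in the gas phase. The third brings a reaction energy of -27.6 kcal/mol between the separate, relaxed molecules of the two sides, in electronic energy at PBE0-D3(BJ)/def2-TZVP//B3LYP-D3(BJ)/def2-SVP in the gas phase.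

How large, then, is each shift against the level that found the structures? Set against B3LYP-D3(BJ)/def2-SVP, B3LYP/6-31G(d)//B3LYP-D3(BJ)/def2-SVP raises the barrier, counted from the separated molecules, by 6.9 kcal/mol; both barriers are in electronic energy in the gas phase. What does the dispersion term do on its own? At B3LYP-D3(BJ)/def2-SVP, in electronic energy, the D3(BJ) dispersion term lowers the barrier, counted from the separated molecules, by 8.4 kcal/mol. One single point remains to be set against the geometry's own level. Set against B3LYP-D3(BJ)/def2-SVP, PBE0-D3(BJ)/def2-TZVP//B3LYP-D3(BJ)/def2-SVP raises the barrier, counted from the separated molecules, by 2.6 kcal/mol; both barriers are in electronic energy in the gas phase.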